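Someone handed only the structures thinks at once of the row of three nitrogens in this drawing: `C/[N:8]=[N+:3](\C)[N-:5]c1c(F)c(F)c(F)c(F)c1F.C[C:1]#[CH:6]>>C[N:8]1[N:3](C)[N:5](c2c(F)c(F)c(F)c(F)c2F)[C:1](C)=[CH:6]1`. The step drawn here, read from left to right, is a 1,3-dipolar cycloaddition of an azimine to an alkyne. Partner A is `C/[N:8]=[N+:3](\C)[N-:5]c1c(F)c(F)c(F)c(F)c1F`, which bears N3, N5 and N8, and partner B is `[CH:6]#[C:1]C`, which bears C1 and C6.

Take the atoms in turn. N8 carries a methyl group and is drawn double-bonded to N3, which carries a second methyl group and the formal plus charge. N5 carries the formal minus charge and the pentafluorophenyl ring. In partner B, C1 bears the methyl group and C6 bears the hydrogen at the end of the triple bond. Two bonds form, N8-C6 and N5-C1, so a five-membered ring closes, made up of N8, N3, N5, C1 and C6. The drawing fixes the direction: the methyl-bearing N8 ends up on the hydrogen-bearing C6, and the aryl-bearing N5 ends up on the methyl-bearing C1. N3 keeps its methyl group and stands between N8 and N5 in the ring. N8-N3 drops to a single bond, and the triple bond of the alkyne ends as the carbon-carbon double bond of the ring.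

The forecaster reasoned that N5 would bring both the aryl ring and the charge to its side of the new ring. It expected C1 to add its methyl group to that same side. The forecaster concluded that N5-C1 would lag and would be longer than N8-C6 at the transition state. Both of these bonds were expected to be long there. It expected an early transition state with the dipole and the alkyne still largely intact. It also expected the aryl conjugation lost at N5 to add some cost to the climb. The forecaster judged from nitrogen-rich dipoles meeting a simple alkyne what the barrier above the complex should be.

Now the computed path, which has a saddle point with a single imaginary frequency of 446i cm-1. Along the path the bonds change in one stage. Which atoms take part in that mode? N8-C6 makes up 71% of the stretching of the two forming bonds in the imaginary mode, and N5-C1 makes up 29% of the stretching of the two forming bonds in the imaginary mode.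

Take the methyl end of the nitrogen chain, where N8 meets the terminal carbon. The optimised structure has an N8-C6 distance of 1.95 Å at the transition state. The forecast of 2.20 Å for N8-C6 came out 0.25 Å too long. At the aryl end, where N5 meets the carbon bearing the methyl group, the same structure has an N5-C1 distance of 2.44 Å. The forecast of 2.35 Å for N5-C1 came out 0.09 Å too short, which counts as a hit. The product ring has an N8-C6 distance of 1.42 Å at the product end of the path and an N5-C1 distance of 1.43 Å.

Bond orders come next. The charges are IAO charges and the bond orders are of Wiberg's kind, in the IAO basis, at B3LYP-D3(BJ)/def2-SVP. How far have the bonds come at the saddle point? The two new bonds show an N8-C6 bond order of 0.43 at the transition state and an N5-C1 bond order of 0.24. The bonds already present in the partners show an N8-N3 bond order of 1.28, an N3-N5 bond order of 1.25 and a C6-C1 bond order of 2.44. N8-C6 has covered 41% of the way to its product bond order, and N5-C1 has covered 24% of the way to its product bond order. On average the two forming bonds stand at 32% of their change in bond order, with a synchronicity of 0.73 at the transition state. The blind forecast that the transition state would be early holds: the transition state is early.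

What does the step cost? Now the energies: unless something else is named, an energy here is an electronic energy at M06-2X/def2-TZVP on geometries from B3LYP-D3(BJ)/def2-SVP in the gas phase, and a barrier is counted from the complex of the two partners. Between the two ends of the path, the calculation puts a reaction energy of -42.5 kcal/mol in electronic energy between the minima at the two ends of the path at M06-2X/def2-TZVP//B3LYP-D3(BJ)/def2-SVP in the gas phase. Bending the two partners into their shapes at the saddle point is the next item. The electronic distortion energy of partner A at B3LYP-D3(BJ)/def2-SVP in the gas phase, 14.0 kcal/mol, is larger than that of partner B, 12.2 kcal/mol. The 14.0 kcal/mol of electronic energy to distort partner A, the 12.2 kcal/mol of electronic energy to distort partner B and the electronic interaction energy of -13.8 kcal/mol between them add up to the barrier of 12.4 kcal/mol in electronic energy above the separated molecules at B3LYP-D3(BJ)/def2-SVP in the gas phase. The climb of the step comes out as a 26.1 kcal/mol barrier in electronic energy above the complex of the two partners at M06-2X/def2-TZVP//B3LYP-D3(BJ)/def2-SVP in the gas phase. The blind forecast of 18.0 kcal/mol for the barrier in electronic energy above the complex of the two partners at M06-2X/def2-TZVP//B3LYP-D3(BJ)/def2-SVP in the gas phase came out 8.1 kcal/mol too low.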